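`N/[N:4]=[C:1](\O)[C:5](=O)[CH2:3]O`

Question: how does the hydroxymethyl carbon C3 of `N/[N:4]=[C:1](\O)[C:5](=O)[CH2:3]O` travel from C5 to N4, where on the path does the saddle point lie, and how high is it?

Start with the groups as drawn in `N/[N:4]=[C:1](\O)[C:5](=O)[CH2:3]O`. C3 is a methylene carbon that carries a hydroxyl group and is bonded to the carbonyl carbon C5. C5 is bonded to C1, which carries a hydroxyl group of its own and is doubly bonded to N4. N4 in turn bears an amino group. In the product `N[N:4]([C:1](O)=[C:5]=O)[CH2:3]O` the hydroxymethyl group sits on N4, and C5 has become the central carbon of a cumulated unit. Reading the two drawings against each other, C3-N4 forms and C3-C5 breaks. C1-C5 rises to a double bond, and C1-N4 drops to a single bond. The reacting atoms C3, C5, C1 and N4 make up a ring of four atoms at the transition state.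

What would one expect from the structures alone? The forecaster reasoned that a saturated carbon moving across three atoms in so small a ring has no favourable orbital pathway. It reasoned that C3 carries nothing able to stabilise a bridging arrangement (a mistake, since the hydroxyl group on C3 can stabilise the migrating carbon with a lone pair), so the barrier should be very high for a pericyclic step. The forecaster judged the product costly in energy, and it inferred that the transition state would be late. The forecaster argued that the old bond would have to loosen first, since the migrating group would have to swing through a wide angle. It thought that the hydroxyl group on C3 and the amino group on N4 would polarise the migration, so that C3-C5 would change before C3-N4. The whole event was expected to run in one stage over one saddle point.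

Now the path itself, with two conventions set down beforehand. For the energies, barriers are counted from the minimum at the reactant end of the path; unless something else is named they are given in electronic energy, in the gas phase, at B3LYP-D3(BJ)/def2-SVP. For the electronic descriptors, the charges are IAO charges and the bond orders are of Wiberg's kind, in the IAO basis.

Look at the start of the stretch, and there at the distance of C3 from each of its two partners: 1% into the stretch of the path in which the bonds change, the electronic energy at B3LYP-D3(BJ)/def2-SVP in the gas phase stands at 35.6 kcal/mol above the minimum at the reactant end of the path; C3-N4 is 2.37 Å long (bond order 0.02), C3-C5 is 1.67 Å long (0.88).

The next place to inspect is the top of the profile, again with the eye on the two bonds at C3: 48% into that stretch the energy stands at 86.3 kcal/mol; C3-N4 is 2.16 Å long (bond order 0.38), C3-C5 is 2.34 Å long (0.25). At this geometry C3-C5 is further along than C3-N4 at the transition state.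

How high is the saddle point? The path's own level yields a barrier in electronic energy above the minimum at the reactant end of the path at B3LYP-D3(BJ)/def2-SVP in the gas phase that comes to 86.3 kcal/mol. A single-point energy on the same geometry gives a barrier in electronic energy above the minimum at the reactant end of the path at ωB97M-V/def2-TZVP//B3LYP-D3(BJ)/def2-SVP in the gas phase that comes to 95.9 kcal/mol. As to the height, the blind forecast of 55.0 kcal/mol for the barrier in electronic energy above the minimum at the reactant end of the path at B3LYP-D3(BJ)/def2-SVP in the gas phase lies 31.3 kcal/mol under the calculated value.

Where does the saddle point lie? The blind forecast that the transition state would be late does not hold: judged by how far the bond changes have come, the transition state is central.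

Regarding the course of the bond changes, the forecast that the path would run in one stage holds: along the path the bonds change in one stage.

That leaves the sequence of the two bonds at C3: the forecast that C3-C5 would change before C3-N4 along the path has the numbers leaning in its favour: they put C3-C5 ahead, though not by enough on every measure for a firm call.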